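Question: for the rearrangement `C[C:9]([O:1][C@H:5](Cl)[CH:4]=[CH2:2])=[CH2:7]>>C[C:9](=[O:1])[CH2:7][CH2:2]/[CH:4]=[CH:5]\Cl`, what does "the barrier" mean, and what value belongs to each kind of energy?

Start with the groups on the reacting atoms. In `C[C:9]([O:1][C@H:5](Cl)[CH:4]=[CH2:2])=[CH2:7]` the oxygen O1 joins two pieces: C9, which bears a methyl group and a double bond to the methylene end C7, and C5, which bears a chlorine atom and the vinyl group made of C4 and C2. To reach `C[C:9](=[O:1])[CH2:7][CH2:2]/[CH:4]=[CH:5]\Cl`, the bond C7-C2 forms and the bond O1-C5 breaks. C9-O1 rises to a double bond, and C5-C4 rises to a double bond. C7-C9 drops to a single bond, and C4-C2 drops to a single bond. The reacting atoms form a ring of six atoms at the transition state, in a chair shape.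

The forecaster reasoned that the methyl group on C9 would ease the climb somewhat by supporting the developing ketone. It reasoned that a lone pair of the chlorine on C5 could help the carbon-oxygen bond to break, while its inductive pull would work the other way. On balance the forecaster expected a barrier somewhat below that of the parent ether without these groups. The reaction should release much energy, the forecaster argued, because a carbon-oxygen double bond would replace a carbon-carbon double bond.

Energies need a convention: unless something else is named, an energy here is an electronic energy at ωB97M-V/def2-TZVP on geometries from B3LYP-D3(BJ)/def2-SVP in the gas phase, and a barrier is counted from the reactant at its lowest located minimum. For the saddle point the calculation gives a barrier in electronic energy above the reactant at its lowest located minimum at ωB97M-V/def2-TZVP//B3LYP-D3(BJ)/def2-SVP in the gas phase that comes to 36.9 kcal/mol. On the height of the climb, the blind forecast of 27.0 kcal/mol for the barrier in electronic energy above the reactant at its lowest located minimum at ωB97M-V/def2-TZVP//B3LYP-D3(BJ)/def2-SVP in the gas phase lies 9.9 kcal/mol under the calculated value. The blind forecast of -21.0 kcal/mol for the reaction energy in electronic energy between the separate, relaxed molecules of the two sides at ωB97M-V/def2-TZVP//B3LYP-D3(BJ)/def2-SVP in the gas phase lies 1.1 kcal/mol under the calculated value and counts as a hit.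

Now the kinds of energy. With the vibrations' lowest levels included, going from electronic energy to electronic energy with zero-point energy at B3LYP-D3(BJ)/def2-SVP in the gas phase lowers the barrier, counted from the reactant at its lowest located minimum, by 1.3 kcal/mol. The enthalpy of activation is the difference in heat content between the saddle point and the reactant, thermal terms included. For this system, going from electronic energy to enthalpy at B3LYP-D3(BJ)/def2-SVP in the gas phase lowers the barrier, counted from the reactant at its lowest located minimum, by 1.7 kcal/mol. The next kind is the free energy, for which the computed value is a barrier in free energy (harmonic, 1 atm) above the reactant at its lowest located minimum at ωB97M-V/def2-TZVP//B3LYP-D3(BJ)/def2-SVP in the gas phase that comes to 36.0 kcal/mol. With the other treatment of low modes and the other standard state, the same saddle point has a barrier in free energy (low modes after Grimme, 1 M) above the reactant at its lowest located minimum at ωB97M-V/def2-TZVP//B3LYP-D3(BJ)/def2-SVP in the gas phase that comes to 36.1 kcal/mol.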